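The question is what this step makes of its two molecules, and where it stands among the steps of its class. Read off the reaction as drawn, `CCOC(=O)[N-:6]/[N+:9](C)=[N:1]/C.C[CH:7]=[CH2:5]>>CCOC(=O)[N:6]1[N:9](C)[N:1](C)[C@@H:7](C)[CH2:5]1`, an ethoxycarbonyl group sits on N6, which carries the formal negative charge; a methyl group sits on N9, which carries the formal positive charge; and another methyl group sits on N1. As drawn, from left to right, this step is a 1,3-dipolar cycloaddition of an azimine to an alkene. The azimine, `CCOC(=O)[N-:6]/[N+:9](C)=[N:1]/C`, is an open chain of three nitrogens with N9 in the middle and a double bond between N9 and N1. The alkene is propene, `C[CH:7]=[CH2:5]`: C7 bears a methyl group and one hydrogen, C5 is the methylene end, and a double bond joins the two. The product, `CCOC(=O)[N:6]1[N:9](C)[N:1](C)[C@@H:7](C)[CH2:5]1`, is a saturated ring of five atoms, three nitrogens and two carbons, and it carries no formal charges. Two bonds form: N1-C7 joins the end of the azimine that bears a methyl group to the alkene carbon that bears a methyl group, and N6-C5 joins the end that bears the ethoxycarbonyl group to the methylene end. N1-N9 drops to a single bond. C7-C5 drops to a single bond. C7 is a stereocentre in the product, bearing N1, C5, its methyl group and one hydrogen. Each reaction energy is taken between the separate, relaxed molecules of the two sides; the geometries come from B3LYP-D3(BJ)/def2-SVP and stay the same at both levels; the comparison is of electronic energies in the gas phase. This step's reaction energy is -47.3 kcal/mol at B3LYP-D3(BJ)/def2-SVP and -38.0 kcal/mol at B3LYP-D3(BJ)/def2-TZVP: a shift of +9.3 kcal/mol. Among the 232 steps counted for this class, the shift has its median at +10.0 kcal/mol; +8.5 kcal/mol to +11.5 kcal/mol holds eight of ten; among those counted, this step lies inside that span. Given a further step of the class, its reaction energy at B3LYP-D3(BJ)/def2-SVP plus 10.0 kcal/mol stands for the one at B3LYP-D3(BJ)/def2-TZVP, give or take 1.5 kcal/mol, that span's farthest reach from its median; what the margin covers is the shift's spread among the counted steps, not the error of either level. On this step: -47.3 kcal/mol plus 10.0 kcal/mol gives -37.3 kcal/mol; the calculation at B3LYP-D3(BJ)/def2-TZVP has -38.0 kcal/mol; the difference, 0.7 kcal/mol, is inside the margin. B3LYP-D3(BJ)/def2-TZVP puts this step's reaction energy too high: on the same geometries ωB97M-V/def2-TZVP gives -49.6 kcal/mol.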